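`C[Si](C)(C)[N:4]=[N+:7]=[N-:6].Clc1ccc([C:5]#[CH:1])cc1`

At the reactant end of the path, N4 and C1 belong to two separate molecules, as do N6 and C5. The whole step, with labels on the reacting atoms, runs `C[Si](C)(C)[N:4]=[N+:7]=[N-:6].Clc1ccc([C:5]#[CH:1])cc1>>C[Si](C)(C)[n:4]1[n:7][n:6][c:5](-c2ccc(Cl)cc2)[cH:1]1`.

As drawn, from left to right, this step is a 1,3-dipolar cycloaddition of an azide to an alkyne.

On the left stands `C[Si](C)(C)[N:4]=[N+:7]=[N-:6]`, with a chain of three nitrogen atoms. N4 carries the trimethylsilyl group and is drawn with a double bond to N7. N7 bears the formal plus charge and a second double bond, to N6. N6 is the end atom of the chain and bears the formal minus charge. Beside this molecule stands `[CH:1]#[C:5]c1ccc(Cl)cc1`. Its triple bond joins C5 and C1: C5 carries the para-chlorophenyl group, and C1 carries a hydrogen atom.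

On the right stands `C[Si](C)(C)[n:4]1[cH:1][c:5](-c2ccc(Cl)cc2)[n:6][n:7]1`, which holds a five-membered ring. Going round that ring, one meets N4, N7, N6, C5 and C1, and C1 is bonded back to N4. The trimethylsilyl group stays on N4, the para-chlorophenyl group stays on C5, and the hydrogen atom stays on C1.

Two bonds form, N4-C1 and N6-C5. Each end of the nitrogen chain thus finds one carbon: N4 bonds to the hydrogen-bearing C1, and N6 bonds to the aryl-bearing C5. N7, in the middle of the chain, forms no new bond. The other three ring bonds, N4-N7, N7-N6 and C1-C5, are those drawn as multiple bonds on the left.

Two conventions hold from here on. The setting, unless another is named: electronic energy, B3LYP-D3(BJ)/def2-SVP, the gas phase, with a barrier measured from the complex of the two partners. Charges are IAO charges and bond orders are Wiberg bond orders in the IAO basis. Along the path the bonds change in one stage.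

How far apart do N4 and C1 stand at a point on the path, how far apart do N6 and C5 stand there, and what is the energy at that point? The point at 26% of the stretch of the path in which the bonds change has an electronic energy at B3LYP-D3(BJ)/def2-SVP in the gas phase of 24.2 kcal/mol above the complex of the two partners, with 2.18 Å for N4-C1 (bond order 0.24), 2.30 Å for N6-C5 (0.21).

Where does the transition state lie? The transition state lies at 32% of the stretch of the path in which the bonds change.

How high does the transition state stand? The calculation gives a barrier of 24.8 kcal/mol above the complex of the two partners, in electronic energy at B3LYP-D3(BJ)/def2-SVP in the gas phase, beside a barrier of 28.0 kcal/mol above the complex of the two partners, in electronic energy at ωB97M-V/def2-TZVP//B3LYP-D3(BJ)/def2-SVP in the gas phase.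

How far have the bond changes come at the transition state? Judged by how far the bond changes have come at the transition state, 24% on average (under 40% early, over 60% late), the transition state is early; the per cent of the stretch says where it lies on the way, which is another measure.

On the other side of the transition state, what distances and bond orders do N4-C1 and N6-C5 have? The point at 50% of the stretch of the path in which the bonds change has an electronic energy at B3LYP-D3(BJ)/def2-SVP in the gas phase of 18.9 kcal/mol above the complex of the two partners, with 1.92 Å for N4-C1 (bond order 0.60), 2.02 Å for N6-C5 (0.56).

At 50% of that stretch the path is not yet at its end: the energy there lies 79.6 kcal/mol above the minimum at the product end of the path. The step carries a -60.7 kcal/mol reaction energy between the minima at the two ends of the path, in electronic energy at B3LYP-D3(BJ)/def2-SVP in the gas phase.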